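`C[N:5]=[C:1]=Nc1ccccc1Cl.C[C:4](=[O:2])[OH:7]`

The bonds to be made are N5-H7 and C1-O2, and the bond to be broken is O7-H7, in the reaction `C[N:5]=[C:1]=Nc1ccccc1Cl.C[C:4](=[O:2])[OH:7]>>C[NH:5]/[C:1](=N/c1ccccc1Cl)[O:2][C:4](C)=[O:7]`. As drawn, from left to right, this step is an addition of a carboxylic acid to a carbodiimide over a ring of six, giving the O-acylisourea.

Which atoms does each molecule bring? The carbodiimide brings C1, a carbon with a double bond to each of two nitrogens. One of these nitrogens, N5, bears a methyl group. The other bears a phenyl ring with a chlorine on the ring carbon next to the one bonded to that nitrogen. The acid brings C4, which bears a methyl group, a double bond to O2 and a single bond to O7. O7 bears H7.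

Where does the hydrogen go? H7 passes from O7 to N5: O7-H7 breaks and N5-H7 forms.

Which oxygen goes to the carbodiimide carbon? It is O2, the oxygen drawn with a double bond to C4 in the acid, and C1-O2 forms. O7, the oxygen that gives up H7, stays bonded to C4 alone.

What do the drawn bond orders do? N5-C1 drops to a single bond. O2-C4 drops to a single bond. C4-O7 rises to a double bond.

What is new in the product? N5 now bears the former H7 beside its methyl group, and O2 now bridges C1 and C4.

Counted from the separated molecules: electronic energies, gas phase, geometries from B3LYP-D3(BJ)/def2-SVP throughout. The barrier of this step: 10.8 kcal/mol at M06-2X/def2-TZVP; 9.6 kcal/mol at ωB97M-V/def2-TZVP; the move, -1.2 kcal/mol. The moves of 53 steps computed alike in its class have the median -1.3 kcal/mol; eight of ten are found in the span from -1.7 kcal/mol to -1.0 kcal/mol: this step lies inside that span. Take the barrier at M06-2X/def2-TZVP of a next step computed alike and add the median of its class; the barrier at ωB97M-V/def2-TZVP should lie within 0.4 kcal/mol of that: in eight of ten cases or more a counted step stayed within the allowance. With nothing added this step's barriers at M06-2X/def2-TZVP and at ωB97M-V/def2-TZVP lie 1.2 kcal/mol apart; the sum with the median is 9.5 kcal/mol, 0.1 kcal/mol the distance left: within the allowance. This step belongs to the 53 steps counted.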